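Which bonds, named by their atom labels, have to be made and broken in `C[C@:6](N)([CH2:7]O)[CH2:2][O:1]N>>C[C@@:6](N)([O:1]N)[CH2:2][CH2:7]O`, and what barrier does the step carry? A class here gathers steps in which the same bonds change; in this step a carbon-carbon bond forms, a carbon-oxygen bond forms, a carbon-carbon bond breaks and a carbon-oxygen bond breaks; its fellow members are steps that start from one molecule, from two public data sets, recomputed here. Of a structure only the changing bonds, and which of them have an atom in common, decide on membership; 10 non-hydrogen atoms is the largest member's size.

C2-C7 forms and C6-O1 forms; C6-C7 breaks and C2-O1 breaks. The reactant is a single open-chain molecule with no formal charge. Its C6 is a quaternary carbon: it bears a methyl group, an amino group, the methylene carbon C7 and the methylene carbon C2. C7 carries a hydroxyl group, which makes a hydroxymethyl arm on C6. C2 carries O1, and O1 carries a second nitrogen as an amino group, which makes an aminooxy end on the other methylene arm. C6 is bonded to both C2 and C7, C2 is bonded to O1, and C7 and O1 share no bond. The four reacting atoms are thus three carbons and one oxygen, and at the saddle point they form a ring of four atoms. The product has a new bond from C6 to O1 and a new bond from C2 to C7: C6 now bears the aminooxy oxygen O1, C2 now bears C7, and a two-carbon chain with a hydroxyl group at its end stands on C6.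

The two barriers told here count from the minimum at the reactant end of the path; in this class one molecule passes through the saddle point; all at B3LYP-D3(BJ)/def2-SVP, geometries and harmonic frequencies too, as an ideal gas at 298.15 K and 1 atm. Three terms lead from the electronic barrier to the free energy of activation: zero-point energy, thermal enthalpy, and minus the temperature times the entropy, each as a change. In electronic energy the barrier is 77.1 kcal/mol, in free energy 72.6 kcal/mol: this step's correction comes to -4.5 kcal/mol. One molecule keeps its translation and nearly all its rotation: the entropy term alone comes to -0.5 kcal/mol. 92 steps counted for the class: a median correction of -4.9 kcal/mol, four in five between -6.5 kcal/mol and -2.4 kcal/mol; this step's correction lies inside that range. On a further step of the class take 4.9 kcal/mol off the electronic barrier and keep a margin of 2.5 kcal/mol: that held in at least four of five counted steps. On this step the rule predicts 72.2 kcal/mol, the calculation finds 72.6 kcal/mol, 0.4 kcal/mol away, inside the margin.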